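What happens in this step, and what does its barrier come to in two kinds of calculation?

Start at the reacting atoms: in the step `O[C@@]12C[O:8][C@@H:1]1[CH2:9]2>>O[C@@]1([CH3:9])C[O+:8]=[C-:1]1`, the carbon bonded to both C1 and C9 bears a hydroxyl group. By its class are meant the steps of two public data sets, computed anew, that share its pattern of bonds formed, broken and changed in order between the same elements.

The reactant is a bicyclic alcohol whose two rings share one carbon-carbon bond, the bond from C1 to the hydroxyl-bearing carbon. One ring has three members, all of them carbon: C1, C9 and the hydroxyl-bearing carbon. The other ring has four members: C1, O8, an unlabelled methylene carbon and the hydroxyl-bearing carbon. C1 is a bridgehead carbon that carries H1 and is bonded to O8, C9 and the hydroxyl-bearing carbon. C9 is a methylene group, bonded to C1 and to the hydroxyl-bearing carbon. O8 is an ether oxygen between C1 and the unlabelled methylene carbon.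

Now read the changes from the two sides of the arrow. The C1-H1 bond breaks and the C9-C1 bond breaks, so two bonds break. The C9-H1 bond forms, so H1 passes from C1 to C9 while those two carbons part. The C1-O8 bond rises to a double bond. At the saddle point, C1, H1 and C9 form a three-membered ring, and the C1-O8 bond lies outside it.

The product has one ring, the four-membered one, and C9 is now a methyl group on the hydroxyl-bearing carbon. C1 bears a formal negative charge, and O8 bears a formal positive charge.

Gas phase, electronic energies, barriers from the minimum at the reactant end of the path; the geometries come from B3LYP-D3(BJ)/def2-SVP. From B3LYP/def2-SVP to B3LYP-D3(BJ)/def2-SVP this step's barrier goes from 54.6 kcal/mol to 54.5 kcal/mol: by -0.1 kcal/mol. In its class, 223 steps computed alike, the same change comes to -0.3 kcal/mol in the median and to between -0.6 kcal/mol and +0.2 kcal/mol in eight of ten: this step lies inside that span. A small median move, -0.3 kcal/mol: what counts on a next step of this class computed alike is the allowance, 0.5 kcal/mol around the barrier at B3LYP/def2-SVP with the median added: it held in eight of ten or more of these steps. This step's own sum, 54.3 kcal/mol, misses its barrier at B3LYP-D3(BJ)/def2-SVP by 0.2 kcal/mol: within the allowance; without the median added the miss is 0.1 kcal/mol; this step is one of the 223 steps counted.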